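`F[B-:4](F)([CH2:1][CH:2]=[CH2:8])[N+:3](Cc1ccccc1)=[CH2:7]>>F[B:4](F)[N:3](Cc1ccccc1)[CH2:7][CH2:8][CH:2]=[CH2:1]` is the benzyl member and `COC(=O)C[N+:3]([B-:4](F)(F)[CH2:1][CH:2]=[CH2:8])=[CH2:7]>>COC(=O)C[N:3]([B:4](F)F)[CH2:7][CH2:8][CH:2]=[CH2:1]` is the (methoxycarbonyl)methyl member. One class holds both reactions shown: taken from left to right as drawn, either one is a transfer of the allyl group from boron to the imine carbon within the adduct of an allylborane with an imine, over a ring of six, giving an aminoborane.

A single group separates the two structures: N3 carries a benzyl group in the benzyl member and a (methoxycarbonyl)methyl group in the (methoxycarbonyl)methyl member. The left-hand side of each reaction is one molecule, in which B4 bears two fluorine atoms, is bonded to N3, and holds an allyl chain through C1. In that chain C2 is bonded to C1 by a single bond and to the terminal carbon C8 by a double bond. N3 is joined to the methylene carbon C7 by a double bond, and the drawing places a formal positive charge on N3 and a formal negative charge on B4. The right-hand side of each reaction is again one molecule, an aminoborane, with neither formal charge. The new bond on that side is C8-C7, and C1-B4 is gone. C2-C1 rises to a double bond, which makes C1 the terminal carbon of a butenyl chain on N3. C8-C2 drops to a single bond, and N3-C7 drops to a single bond. On both sides the changed group sits on N3, an atom whose bonds change. Its methylene carbon is the atom attached to N3, and that carbon lies between N3 and the phenyl ring in the benzyl member and between N3 and the ester group in the (methoxycarbonyl)methyl member.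

What is compared throughout is the electronic reaction energy in the gas phase; which member has the lower, that is the more negative, reaction energy is said only for differences above 1.0 kcal/mol; a reaction energy is, for both members, the difference between the reactant and the product, each at its lowest located minimum, left-hand side subtracted from right-hand side; reactants and products keep the structures optimised at B3LYP-D3(BJ)/def2-SVP, at whichever level their energy is computed. For the reaction energy at B3LYP/def2-SVP the calculation returns -25.1 kcal/mol for the benzyl member and -26.7 kcal/mol for the (methoxycarbonyl)methyl member, so that the (methoxycarbonyl)methyl member lies 1.6 kcal/mol lower. The benzyl member has a reaction energy of -24.5 kcal/mol at B3LYP-D3(BJ)/def2-SVP, the (methoxycarbonyl)methyl member one of -25.7 kcal/mol; the difference comes to 1.2 kcal/mol, and the lower value belongs to the (methoxycarbonyl)methyl member. Subtracting the benzyl member's reaction energy from the (methoxycarbonyl)methyl member's gives the energy of a formal exchange: the (methoxycarbonyl)methyl member's reaction forwards, the benzyl member's backwards. The step from B3LYP/def2-SVP to B3LYP-D3(BJ)/def2-SVP changes the reaction energy of the benzyl member by +0.6 kcal/mol and that of the (methoxycarbonyl)methyl member by +1.0 kcal/mol; the difference was -1.6 kcal/mol and becomes -1.2 kcal/mol: a change of 0.4 kcal/mol. From 134 reactions of this class 182 pairs were formed and counted: a pair's difference changes by a median of 0.6 kcal/mol, against 0.6 kcal/mol for a reaction energy alone, both as sizes; in eight pairs out of ten the change is 1.5 kcal/mol or less; ranking is possible at B3LYP/def2-SVP for 123 pairs: at B3LYP-D3(BJ)/def2-SVP the ranking comes out the same in 85, opposite in 3, too close to call in 35; this pair was itself counted for the class. Given a further pair from this class, take the difference at B3LYP-D3(BJ)/def2-SVP to be its value at B3LYP/def2-SVP: within 1.5 kcal/mol of that value eight times out of ten; the ranking is kept in 85 of 123 ranked pairs; in this class one reaction energy alone shifts no more than a difference changes: 0.6 kcal/mol against 0.6 kcal/mol in the median; the 1.5 kcal/mol reflects how the differences scatter, not how accurate either level is. Held against that rule, this pair's difference changes by 0.4 kcal/mol, within the rule's 1.5 kcal/mol; the (methoxycarbonyl)methyl member stays the lower member, at B3LYP/def2-SVP and at B3LYP-D3(BJ)/def2-SVP.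

How often such an estimate holds was counted on some computed cases of the class; for further cases it may hold less often.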